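The forecaster had two things to work with, the drawn structures and the list of bonds that change: `C[C:1](=O)[C:3](C)(O)[CH:2]=[C:8]=N>>[H]/N=[C:8]([C:1](C)=O)\[CH:2]=[C:3](/C)O`. Every length, bond order and energy of the calculation stayed hidden from it. What can be read off the drawing? On the left, C3 carries an acetyl group, a methyl group, a hydroxyl group and C2. C2 is doubly bonded to C8, and C8 is doubly bonded to nitrogen. On the right, the acetyl carbon C1 sits on C8, C3 and C2 share a double bond, and C8 still has its double bond to nitrogen. So C1-C3 breaks, C1-C8 forms, C3-C2 rises to a double bond and C8-C2 drops to a single bond. The acetyl group travels from one end of the chain of three carbons to the other, and the reacting atoms form a ring of four atoms at the transition state.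

From these structures the forecaster reasoned that the acetyl group would migrate in a single concerted shift. It reasoned that such shifts of carbon groups should be difficult. The forecaster thought an acyl group would migrate more readily, because the carbonyl could accept and donate electron density along the path. The forecaster argued that the hydroxyl group on C3 should help by stabilising positive character there as the bond to C1 stretched. It pictured the migrating acetyl as a fragment held between two carbons, and it expected a polar but still bound transition state. The forecaster concluded that the barrier should lie below that of a purely hydrocarbon shift. The forecaster expected the step to run downhill through a bridging geometry, and it concluded that the transition state should be central. The forecaster expected C1-C3 to be stretched at that point, and it expected C1-C8 to be a little longer still.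

What has to be known now is what the saddle point looks like. The optimised structure has a single imaginary frequency of 780i cm-1. Which atoms carry that motion? C1-C8 makes up 48% of the stretching of the two forming and breaking bonds in the imaginary mode, and C1-C3 makes up 52% of the stretching of the two forming and breaking bonds in the imaginary mode.

How far has the breaking bond stretched? The path starts at a C1-C3 distance of 1.55 Å at the reactant end of the path, and the saddle point has a C1-C3 distance of 1.85 Å at the transition state. The forecast of 2.05 Å for C1-C3 came out 0.20 Å too long. What of the bond on the other side? The path ends with a C1-C8 distance of 1.53 Å at the product end of the path, and the saddle point has a C1-C8 distance of 1.81 Å at the transition state. The forecast of 2.15 Å for C1-C8 came out 0.34 Å too long. Side by side, C1-C3 at the transition state, 1.85 Å, is longer than C1-C8, 1.81 Å.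

A length says nothing direct about how much of a bond is left, so a second measure has to be asked for. The bond orders are of Wiberg's kind, in the IAO basis and the charges are IAO charges. The saddle point shows a C1-C8 bond order of 0.49 at the transition state and a C1-C3 bond order of 0.49. And the arm through C2? There the saddle point has a C3-C2 bond order of 1.11 and a C8-C2 bond order of 1.21.

How far has each bond travelled on its way? C1-C8 has made 51% of its change in bond order, and C1-C3 has made 47% of its change in bond order. On average the two forming and breaking bonds stand at 49% of their change in bond order. Alongside stands a synchronicity of 0.95 at the transition state. C1-C8 and C1-C3 are about equally far along at the transition state. On the look of the transition state, the blind forecast that the transition state would be central holds: this is a central transition state. Along the path the bonds change in one stage.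

One question remains: what does all this cost? Energies need a convention first. Energies are given in electronic energy at B3LYP-D3(BJ)/def2-SVP in the gas phase, unless something else is named, and a barrier is counted from the minimum at the reactant end of the path. The step as a whole comes with a reaction energy in electronic energy between the minima at the two ends of the path at B3LYP-D3(BJ)/def2-SVP in the gas phase that comes to -11.8 kcal/mol. And the climb to the saddle point? Next comes a 66.2 kcal/mol barrier in electronic energy above the minimum at the reactant end of the path at M06-2X/def2-TZVP//B3LYP-D3(BJ)/def2-SVP in the gas phase. A further figure is a 67.7 kcal/mol barrier in electronic energy above the minimum at the reactant end of the path at ωB97M-V/def2-TZVP//B3LYP-D3(BJ)/def2-SVP in the gas phase. Last stands a 65.7 kcal/mol barrier in electronic energy above the minimum at the reactant end of the path at B3LYP-D3(BJ)/def2-SVP in the gas phase. The blind forecast of 27.0 kcal/mol for the barrier in electronic energy above the minimum at the reactant end of the path at B3LYP-D3(BJ)/def2-SVP in the gas phase came out 38.7 kcal/mol too low.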